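Bonds to make and break in `C=[C:2]=[CH2:4].[H]/N=C\[CH2:5][NH2:6]>>[H]/N=C\[CH:5]=[N:6]\[H].C=[CH:2][CH3:4]`: C2-H5 and C4-H6 are made, H5-C5 and H6-N6 are broken. In this step two carbon-hydrogen bonds form, a carbon-hydrogen bond breaks, a hydrogen-nitrogen bond breaks, a carbon-nitrogen single bond becomes a double bond and a carbon-carbon double bond becomes a single bond; the steps of its class, steps that start from two molecules, taken from a public data set and computed anew, all share this pattern of bonds between the same elements. In the steps of one class the same bonds change and the same ones share an atom; the members have at most 10 non-hydrogen atoms.

One partner is allene, three carbons in a row joined by two double bonds, with C2 as the central carbon and C4 as one of the two methylene ends. C2 bears no hydrogen as drawn. The other partner is a small amine with an imine group next door: C5 is a methylene carbon holding H5 and one further hydrogen, and it links N6 of the primary amino group to the carbon of the imine group. N6 holds H6 and one further hydrogen. Neither partner carries a charge, and neither has a ring as drawn. H5 passes from C5 to C2, and H6 passes from N6 to C4. C4-C2 drops to a single bond, and C5-N6 rises to a double bond. At the saddle point C2, C4, H6, N6, C5 and H5 form a ring of six atoms. The products are a diimine, its two imine groups on adjacent carbons, with C5 now bearing one hydrogen and N6 one, and propene, with C4 a methyl carbon and C2 bearing the former H5.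

Electronic energies in the gas phase, barriers from the separated molecules; both levels on geometries from B3LYP-D3(BJ)/def2-SVP. 29.6 kcal/mol at B3LYP-D3(BJ)/def2-SVP, 41.4 kcal/mol at ωB97M-V/def2-TZVP: this step's barrier moves by +11.8 kcal/mol between the two. The 62 steps of its class computed alike show +10.6 kcal/mol in the median for that change, eight of ten between +9.3 kcal/mol and +12.2 kcal/mol: this step lies inside that span. For a next step computed alike expect the barrier at ωB97M-V/def2-TZVP within 1.6 kcal/mol of its barrier at B3LYP-D3(BJ)/def2-SVP plus the class's median: of the steps counted, eight of ten or more bear that out. With nothing added this step's barriers at B3LYP-D3(BJ)/def2-SVP and at ωB97M-V/def2-TZVP lie 11.8 kcal/mol apart; once the median is added the distance is 1.2 kcal/mol (the sum: 40.2 kcal/mol): within the allowance. The 62 steps counted include this step.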